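`C[C:8]#[C:2]C.C1CC([S:7][OH:3])C1`

Notes to self: one saddle point, several numbers called "the barrier". Start with what is drawn. In the alkyne, C8 and C2 each carry one methyl group, so the two ends of the triple bond look alike. In the other partner, S7 carries a cyclobutyl group and O3, and O3 carries H3. The reaction as drawn: `C[C:8]#[C:2]C.C1CC([S:7][OH:3])C1>>C/[CH:8]=[C:2](\C)[S@:7](C1CCC1)=[O:3]`. As drawn, from left to right, this step is a syn addition of a sulfenic acid to an alkyne over five centres, giving the vinyl sulfoxide.

Reading across the arrow: C8-H3 forms and C2-S7 forms. O3-H3 breaks. C8-C2 is triple on the left and double on the right, and S7-O3 is single on the left and double on the right. On the right, S7 is bonded to C2, O3 and the cyclobutyl group, and C8 carries the former H3 and its methyl group.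

So what is open? How high is the saddle point above the starting material? Which starting material, given that two partners can stand apart or already sit together? How far does the number move when the electronic method changes on the same structures? And how far when a continuum medium surrounds them?

The convention for these notes: energies are given in electronic energy at ωB97M-V/def2-TZVP//B3LYP-D3(BJ)/def2-SVP in the gas phase and a barrier is counted from the separated molecules, unless something else is named. The saddle point comes out with a barrier of 16.6 kcal/mol at ωB97M-V/def2-TZVP//B3LYP-D3(BJ)/def2-SVP in the gas phase, in electronic energy, above the separated molecules.

Now the starting point. Two partners offer two zeros: the molecules apart, and the complex they form, which is the minimum at the reactant end of the path. From that second zero, the saddle point has a barrier of 24.0 kcal/mol at ωB97M-V/def2-TZVP//B3LYP-D3(BJ)/def2-SVP in the gas phase, in electronic energy, above the complex of the two partners. How far apart do the two zeros lie on the level of the geometries? Counted from the complex of the two partners the barrier in electronic energy at B3LYP-D3(BJ)/def2-SVP in the gas phase is 9.9 kcal/mol higher than counted from the separated molecules. The depth of the complex is no sharp number here: in a double-zeta basis close partners borrow each other's basis functions, and that lowers both the complex and the transition state by a few kcal/mol against the separated molecules.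

Next, the method of the energy, with the structures left alone. On the geometries optimised at B3LYP-D3(BJ)/def2-SVP, the saddle point's and those of the minima on both sides, the barrier in electronic energy above the separated molecules in the gas phase comes to 10.8 kcal/mol at B3LYP-D3(BJ)/def2-SVP, 10.7 kcal/mol at B3LYP-D3(BJ)/6-31G(d), 8.5 kcal/mol at PBE0-D3(BJ)/def2-SVP, 16.6 kcal/mol at ωB97X-D/def2-TZVP and 16.6 kcal/mol at ωB97M-V/def2-TZVP. Now shift by shift, with the level of the geometries as the reference. To begin, set against B3LYP-D3(BJ)/def2-SVP, B3LYP-D3(BJ)/6-31G(d)//B3LYP-D3(BJ)/def2-SVP moves the barrier, counted from the separated molecules, by 0.1 kcal/mol: the two values count as about the same; both barriers are in electronic energy in the gas phase. Next in the row, set against B3LYP-D3(BJ)/def2-SVP, PBE0-D3(BJ)/def2-SVP//B3LYP-D3(BJ)/def2-SVP lowers the barrier, counted from the separated molecules, by 2.3 kcal/mol; both barriers are in electronic energy in the gas phase. Closing the row, set against B3LYP-D3(BJ)/def2-SVP, ωB97X-D/def2-TZVP//B3LYP-D3(BJ)/def2-SVP raises the barrier, counted from the separated molecules, by 5.8 kcal/mol; both barriers are in electronic energy in the gas phase.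

The continuum media come last, two models for each of two media. For the one medium, going from the gas phase to a conductor-like polarizable continuum model of toluene at B3LYP-D3(BJ)/def2-SVP, in electronic energy, raises the barrier, counted from the separated molecules, by 1.7 kcal/mol, and going from the gas phase to the SMD (solvation model based on density) continuum model of toluene at B3LYP-D3(BJ)/def2-SVP, in electronic energy, raises the barrier, counted from the separated molecules, by 2.3 kcal/mol. For the other, going from the gas phase to a conductor-like polarizable continuum model of acetonitrile at B3LYP-D3(BJ)/def2-SVP, in electronic energy, raises the barrier, counted from the separated molecules, by 2.8 kcal/mol, and going from the gas phase to the SMD (solvation model based on density) continuum model of acetonitrile at B3LYP-D3(BJ)/def2-SVP, in electronic energy, raises the barrier, counted from the separated molecules, by 3.4 kcal/mol.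

Where does the step lead? The path ends at the vinyl sulfoxide `C/C=C(\C)[S@@](=O)C1CCC1`. The step has a reaction energy of -21.2 kcal/mol at ωB97M-V/def2-TZVP//B3LYP-D3(BJ)/def2-SVP in the gas phase, in electronic energy, between the minima at the two ends of the path. It also shows a reaction energy of -14.4 kcal/mol at B3LYP-D3(BJ)/def2-SVP in the gas phase, in electronic energy, between the minima at the two ends of the path.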